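What sits at the reacting atoms? The reactant `COC(C[CH2:4][N+:6]#[C-:2])OC` ends in an isocyano group. Its nitrogen, N6, carries a formal positive charge and is joined by a triple bond to the terminal carbon C2, which carries a formal negative charge and bears no further group. The third reacting atom, C4, is a methylene carbon with two hydrogens, bonded on one side to N6 and on the other to a second methylene carbon. That second methylene carbon is attached to a carbon bearing two methoxy groups and one hydrogen.

How is the whole change drawn? The reaction reads `COC(C[CH2:4][N+:6]#[C-:2])OC>>COC(C[CH2:4][C:2]#[N:6])OC`. As drawn, from left to right, this step is a rearrangement of an isocyanide to a nitrile.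

Which bonds change? One bond forms and one bond breaks, and C4 is the atom common to both. The bond C4-C2 forms. The bond C4-N6 breaks. The carbon-nitrogen triple bond is drawn on both sides of the arrow, between the same two atoms. The second methylene carbon, the carbon with its two methoxy groups, and the hydrogens on the chain are also drawn alike on both sides, and reactant and product hold the same atoms.

What is new in the product? In `COC(C[CH2:4][C:2]#[N:6])OC` the chain is attached through carbon where it was attached through nitrogen. C4 now bears C2, and C2 now bears N6 as the terminal atom of a cyano group. Both of these atoms are formally neutral.

Geometries from B3LYP-D3(BJ)/def2-SVP; on them electronic energies in the gas phase, barriers from the reactant at its lowest located minimum. This step's barrier reads 43.3 kcal/mol at B3LYP/def2-SVP and 43.1 kcal/mol at B3LYP-D3(BJ)/def2-SVP, a move by -0.2 kcal/mol. Among the 192 steps of its class computed alike the median move is +0.2 kcal/mol; between -0.1 kcal/mol and +0.4 kcal/mol lie eight of ten: this step lies under the lower end of that span. A small median move, +0.2 kcal/mol: on a next step of this class computed alike allow for 0.3 kcal/mol around the barrier at B3LYP/def2-SVP with the median added: so near the sum came to the barrier at B3LYP-D3(BJ)/def2-SVP in eight of ten or more of these steps. Held against this step: the sum, 43.5 kcal/mol, lies 0.4 kcal/mol from the barrier at B3LYP-D3(BJ)/def2-SVP, 43.1 kcal/mol: outside the allowance.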